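`FC(F)(F)[C:3](C(F)(F)F)=[O+:4][O-:9].[OH2:5]`

Two bonds have to form, C3-O5 and O9-H5, and one has to break, O5-H5. The reaction as drawn is `FC(F)(F)[C:3](C(F)(F)F)=[O+:4][O-:9].[OH2:5]>>FC(F)(F)[C:3](C(F)(F)F)([O:4][OH:9])[OH:5]`.

On the left stand two molecules. In the carbonyl oxide, C3 carries two trifluoromethyl groups and is joined by a double bond to O4. O4 bears the formal positive charge and is joined by a single bond to O9, which bears the formal negative charge. The other molecule is water, which brings O5, H5 and one further hydrogen. That further hydrogen stays on O5 in the drawn product.

On the right, C3 holds four single bonds: one to each trifluoromethyl carbon, one to O4 and one to O5. C3 thus has three neighbours on the left and four on the right. C3-O4 drops to a single bond. O4 stays joined to O9, O9 now carries the former H5, and both formal charges are gone. The carbon-fluorine bonds are the same in both drawings, and so are the links from C3 to the two trifluoromethyl carbons. Both sides hold the same atoms, so nothing is lost in the step.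

As drawn, from left to right, this step is a gas-phase addition of the O-H bond of a single water or alcohol molecule across a carbonyl oxide.

The atoms to watch along the path are C3, O5, O9 and H5. What follows is electronic energy at B3LYP-D3(BJ)/def2-SVP in the gas phase wherever nothing else is named, with each barrier counted from the complex of the two partners. Bond orders are Wiberg bond orders in the IAO basis.

What lengths and bond orders do C3-O5, O9-H5 and O5-H5 show on the stretch in which the bonds change? 25% into the stretch of the path in which the bonds change, the electronic energy at B3LYP-D3(BJ)/def2-SVP in the gas phase stands at 2.5 kcal/mol above the complex of the two partners; C3-O5 is 2.12 Å long (bond order 0.23), O9-H5 is 1.78 Å long (0.12), O5-H5 is 1.00 Å long (0.75).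

Where does the transition state lie? The transition state comes at 36% of the stretch of the path in which the bonds change.

How high does it stand? The calculation gives a 2.8 kcal/mol barrier in electronic energy above the complex of the two partners at B3LYP-D3(BJ)/def2-SVP in the gas phase. Beside it stands a 3.1 kcal/mol barrier in electronic energy above the complex of the two partners at ωB97M-V/def2-TZVP//B3LYP-D3(BJ)/def2-SVP in the gas phase.

How much of the change in bond order has happened at that saddle point? The three forming and breaking bonds have made 23% of their change in bond order at the transition state, on average: by that measure (under 40% early, over 60% late) it is early; where it lies on the way, in per cent of the stretch, is another measure. The path has a single stage.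

Where do H5, O5 and O9 stand on the other side of the barrier? 74% into the stretch of the path in which the bonds change, the electronic energy at B3LYP-D3(BJ)/def2-SVP in the gas phase stands at 25.5 kcal/mol below the complex of the two partners; C3-O5 is 1.67 Å long (bond order 0.82), O9-H5 is 0.99 Å long (0.73), O5-H5 is 1.62 Å long (0.13). The point at 74% of that stretch is not the path's end: its energy stands 23.2 kcal/mol above the minimum at the product end of the path. The computed step as a whole has a reaction energy of -48.7 kcal/mol in electronic energy between the minima at the two ends of the path at B3LYP-D3(BJ)/def2-SVP in the gas phase.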